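`Cl[C:6]1=[CH:4]C[CH:8]=[CH:2]1.CC[C:1](C)=[S:3]`

Both reactions start from the same diene, `Cl[C:6]1=[CH:4]C[CH:8]=[CH:2]1`, a five-membered ring with chlorine on C6 and a methylene group between its two ends, C4 and C8. Both dienophiles carry a double bond between C1 and S3 and a methyl group on C1. The ethyl member is drawn as `Cl[C:6]1=[CH:4]C[CH:8]=[CH:2]1.CC[C:1](C)=[S:3]>>CC[C@:1]1(C)[C@H:4]2C[C@H:8]([CH:2]=[C:6]2Cl)[S:3]1`. In the same step two bonds form, C4-C1 and C8-S3, while C1-S3, C4-C6 and C2-C8 each drop to a single bond and C6-C2 rises to a double bond. At the transition state the reacting atoms form a ring of six atoms, endo in both members.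

The one change is the second group on C1: ethyl in `CC[C:1](C)=[S:3]`, oxazol-2-yl in `C[C:1](c1ncco1)=[S:3]`. That group stands directly on a reacting atom: C1 gains a bond to C4 and is one end of C1-S3. What does this exchange do to the barrier? How far has each new bond come at the transition state? Where does the step end?

Energies are given in electronic energy at ωB97M-V/def2-TZVP//B3LYP-D3(BJ)/def2-SVP in the gas phase and a barrier is counted from the separated molecules, unless something else is named. In the calculation, from the ethyl member to the oxazol-2-yl member the barrier in electronic energy above the separated molecules at ωB97M-V/def2-TZVP//B3LYP-D3(BJ)/def2-SVP in the gas phase goes down by 2.9 kcal/mol, from 9.1 kcal/mol to 6.2 kcal/mol.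

Now the transition states of the two members. By bond order is meant the Wiberg bond order in the IAO basis, at B3LYP-D3(BJ)/def2-SVP. The group stands on C1. The next bond to ask about is C4-C1, and with it the mean of the two forming bonds and how evenly they change. The two members are about the same in the mean share of their change in bond order that the two forming bonds have made, the share of its change in bond order that C4-C1 has made and the synchronicity, all at the transition state.

Then C8-S3, between the other end of the diene and the sulfur: how far has it come in each member? The share of its change in bond order that C8-S3 has made at the transition state of the ethyl member, 33%, is smaller than that at the transition state of the oxazol-2-yl member, 41%. Within the oxazol-2-yl member, C8-S3 and C4-C1 are about equally far along at the transition state of the oxazol-2-yl member. As for the position on the path, the transition state is early in both members.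

The step closes at the bicyclic product `CC[C@:1]1(C)[C@H:4]2C[C@H:8]([CH:2]=[C:6]2Cl)[S:3]1`, with C1 and S3 bridging C4 and C8 and the chlorine on the double bond C6-C2. Its oxazol-2-yl counterpart is `C[C@@:1]1(c2ncco2)[C@H:4]2C[C@H:8]([CH:2]=[C:6]2Cl)[S:3]1`. For the two ends of the step, the reaction energy in electronic energy between the separate, relaxed molecules of the two sides at ωB97M-V/def2-TZVP//B3LYP-D3(BJ)/def2-SVP in the gas phase for the ethyl member, -29.1 kcal/mol, and that for the oxazol-2-yl member, -28.4 kcal/mol, are about the same.

Finally, the barrier in electronic energy above the separated molecules at B3LYP-D3(BJ)/def2-SVP in the gas phase for the oxazol-2-yl member, 1.0 kcal/mol, is lower than that for the ethyl member, 2.7 kcal/mol.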